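I begin with what the forecaster could see: the drawn structures, the bonds that change, and the question. It saw no number. So I do the same and read the drawing.

The reaction is `C=[CH:1]/[CH:8]=[CH:7]\[CH3:5]>>C=[C:1]=[CH:8][CH:7]=[CH2:5].[H][H]`. The reactant is `C=[CH:1]/[CH:8]=[CH:7]\[CH3:5]`. C1 carries H1. C5 is the methyl carbon and carries H5. Between them sit C8 and C7. I count the reacting atoms: C1, H1, H5, C5, C7, C8. At the transition state they form a ring of six atoms. I commit to the bookkeeping. C5-H5 breaks. C1-H1 breaks. H1-H5 forms. In the drawing, C5-C7 rises to a double bond, C8-C7 drops to a single bond, and C8-C1 rises to a double bond. The products are `C=C=CC=C` and `[H][H]`.

Now the forecast. The forecaster reasoned that two bonds from carbon to hydrogen are traded for one bond between the hydrogens and one extra pi bond. It reasoned that the new cumulated pi system should be worse off than the conjugated diene. So the forecaster expected the products to lie high above the reactant. From that it expected a late transition state and a raised barrier. The forecaster thought that the cyclic arrangement should keep the barrier below the price of plain homolysis. It also reasoned that both hydrogens would have to be largely handed over before the new pi bond could help. The forecaster judged the allylic bond at the methyl carbon to be softer than the vinylic one, so it expected C5-H5 to be stretched further than C1-H1.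

Bond orders (Wiberg, IAO basis) and IAO charges are ours, at B3LYP-D3(BJ)/def2-SVP on the geometries of the RGD1 data set. The saddle point and the energies are that set's own: electronic energies at B3LYP-D3/TZVP in the gas phase, each side as the set optimised it, each molecule on its own. The set assigned the saddle point to this reaction with a trained classifier, and it reports no path followed from it at a DFT level.

I take the geometry next, bond by bond. At the methyl end the optimised saddle point has C5-H5 at 1.70 Å at the transition state. The forecast of 1.55 Å for C5-H5 came out 0.15 Å too short, which counts as a hit. At the vinylic end I find C1-H1 at 1.56 Å. For this second bond, the forecast of 1.50 Å for C1-H1 came out 0.06 Å too short, which counts as a hit. The two hydrogens come next: the structure shows H1-H5 at 0.90 Å.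

How far has each bond come? On the breaking pair: C5-H5 has made 69% of its change in bond order, and C1-H1 has made 64% of its change in bond order. For the forming bond, H1-H5 has made 58% of its change in bond order. I note the mean too: on average the three forming and breaking bonds stand at 64% of their change in bond order. The carbon skeleton of the ring shows C5-C7 with a bond order of 1.53, C8-C7 with a bond order of 1.38 and C8-C1 with a bond order of 1.49. The calculation also gives a synchronicity of 0.96 at the transition state. As to where the saddle point sits, the blind forecast that the transition state would be late holds: this is a late transition state.

Now the energies. The step has a reaction energy of 45.3 kcal/mol. The way back has a reverse barrier of 28.1 kcal/mol above the separate products. The forward climb comes out as a barrier of 73.4 kcal/mol above the reactant. On that height, the blind forecast of 72.0 kcal/mol for the barrier came out 1.4 kcal/mol too low, which counts as a hit.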